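What could the forecaster see, and what not? It had the two drawn structures, the list of bonds that change, the level and the medium. It had no energy, no length, no bond order. I start from the same place.

The reactant is `C=N[C:3]1=[N:4][C:5](=O)[CH2:6]O1`. I read a five-membered ring: C3, N4, C5, C6 and the ring oxygen. C5 carries the carbonyl oxygen. C3 carries the exocyclic nitrogen with its methylene end. The product is `C=N[C:3]1([N:4]=[C:5]=O)O[CH2:6]1`. Now C3, C6 and the ring oxygen make a three-membered ring, and N4 and C5 hang off C3 as an isocyanate arm. So C6-C3 forms. C6-C5 breaks. C6 moves from one carbon to the other, and the oxygen keeps both of its neighbours. Nothing is added, nothing leaves.

Now the forecaster's line of thought. The forecaster reasoned that C3 could accept a migrating carbon. It reasoned that the cut at C5 would be helped by the isocyanate that emerges there. Against this, the forecaster thought that the small ring and the lost conjugation at C3 would cost energy. The product was therefore expected to lie above the reactant, so the saddle point should sit toward the product side. The forecaster pictured a bridged arrangement with C6 between C3 and C5. It reasoned that the forming bond should be comparatively advanced, and that the breaking bond should be clearly stretched. For the barrier, the forecaster argued that cutting a carbon-carbon single bond with only partial compensation would be costly, and that closing the small ring would add to the price.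

I commit to the geometry before anything else. The reacting atoms C3, N4, C5 and C6 form a ring of four atoms at the saddle point. I take the new bond. The optimised saddle point has a C6-C3 distance of 1.84 Å at the transition state. The forecast of 1.95 Å for C6-C3 came out 0.11 Å too long, which counts as a hit. At the far end this bond settles to a C6-C3 distance of 1.48 Å at the product end of the path.

Next the bond that goes. It starts from a C6-C5 distance of 1.54 Å at the reactant end of the path. At the top of the path I find a C6-C5 distance of 2.14 Å at the transition state. On this length, the forecast of 2.15 Å for C6-C5 came out 0.01 Å too long, which counts as a hit.

How far has each bond come? I need a convention here: the bond orders are of Wiberg's kind, in the IAO basis and the charges are IAO charges, at B3LYP-D3(BJ)/def2-SVP. In the calculation, C6-C3 stands at 44% of its change in bond order at the transition state, and C6-C5 stands at 69% of its change in bond order. The two bonds of N4 also respond: there is C5-N4 with a bond order of 1.52 and C3-N4 with a bond order of 1.10. Then the mean: on average the two forming and breaking bonds stand at 57% of their change in bond order. Where does that place the saddle point? The blind forecast that the transition state would be late does not hold: the saddle point is central.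

The mode that carries the system over the top has a single imaginary frequency of 808i cm-1. Within it, C6-C5 makes up 56% of the stretching of the two forming and breaking bonds in the imaginary mode.

Now the energies. One convention for them: barriers are counted from the minimum at the reactant end of the path; unless something else is named they are given in electronic energy, in the gas phase, at ωB97M-V/def2-TZVP//B3LYP-D3(BJ)/def2-SVP. The two minima are separated by a reaction energy of 24.6 kcal/mol in electronic energy between the minima at the two ends of the path at ωB97M-V/def2-TZVP//B3LYP-D3(BJ)/def2-SVP in the gas phase. What remains is the height of the climb. The computed path has a barrier in electronic energy above the minimum at the reactant end of the path at ωB97M-V/def2-TZVP//B3LYP-D3(BJ)/def2-SVP in the gas phase that comes to 80.6 kcal/mol. The blind forecast of 50.0 kcal/mol for the barrier in electronic energy above the minimum at the reactant end of the path at ωB97M-V/def2-TZVP//B3LYP-D3(BJ)/def2-SVP in the gas phase came out 30.6 kcal/mol too low.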